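`O=c1o[cH:3][c:6](-c2ccccc2)[cH:5][cH:8]1.[CH:2]#[CH:1]>>O=C1O[C@H:3]2[C:6](c3ccccc3)=[CH:5][C@@H:8]1[CH:2]=[CH:1]2`

`O=c1o[cH:3][c:6](-c2ccccc2)[cH:5][cH:8]1.FC(F)(F)[C:2]#[CH:1]>>O=C1O[C@@H:3]2[C:6](c3ccccc3)=[CH:5][C@H:8]1[C:2](C(F)(F)F)=[CH:1]2`

Each of the two reactions drawn here, read from left to right, is a Diels-Alder reaction of a 2-pyrone with an alkyne.

The single change between the two structures sits on the alkyne: the hydrogen member has a hydrogen on C2, and the trifluoromethyl member has a trifluoromethyl group there. C1 carries a hydrogen in both alkynes, so the hydrogen member's alkyne is acetylene and the trifluoromethyl member's is trifluoropropyne. The other partner is the same pyrone in both reactions: a six-membered ring of five carbons and one oxygen, with a carbonyl carbon next to that oxygen. C3 is bonded to the ring oxygen, C8 is bonded to the carbonyl carbon, and C6, between C3 and C5, bears a phenyl group. The diene runs C3, C6, C5, C8. Two bonds form, C8-C2 and C3-C1, and none breaks as drawn. C8-C5 and C6-C3 drop to single bonds, C5-C6 rises to a double bond, and C2-C1 goes from a triple bond to a double bond. The changed group therefore stands directly on an atom that gains a bond. Each product is a bridged bicyclic lactone with C3 and C8 as bridgeheads, linked through the ester unit, the C5-C6 double bond and the C2-C1 double bond. In the trifluoromethyl member's product, the group stays on C2, next to bridgehead C8.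

For either member a barrier is the height above the separated molecules; which barrier is the lower is said only for gaps over 1.0 kcal/mol; the barriers are given in electronic energy, in the gas phase; the geometries come from B3LYP-D3(BJ)/def2-SVP for both levels. The hydrogen member comes to a barrier of 24.8 kcal/mol at B3LYP/def2-SVP, the trifluoromethyl member to one of 24.1 kcal/mol: 0.7 kcal/mol apart, and so too close to call. At B3LYP-D3(BJ)/def2-SVP one finds a barrier of 17.6 kcal/mol for the hydrogen member and of 14.9 kcal/mol for the trifluoromethyl member: the trifluoromethyl member has the lower barrier, by 2.7 kcal/mol. The barriers move by -7.2 kcal/mol for the hydrogen member and by -9.2 kcal/mol for the trifluoromethyl member between B3LYP/def2-SVP and B3LYP-D3(BJ)/def2-SVP: the gap (the trifluoromethyl member's barrier less the hydrogen member's) goes from -0.7 kcal/mol to -2.7 kcal/mol and so moves by 2.0 kcal/mol. Among 533 counted pairs that 315 reactions of the class form, a gap moves by 0.9 kcal/mol in the median where a barrier moves by 9.3 kcal/mol (sizes alone), and by 2.0 kcal/mol or less in eight pairs of ten; of the 329 pairs whose gap is called at B3LYP/def2-SVP, the order at B3LYP-D3(BJ)/def2-SVP is the same in 238, the reverse in 6 and too close to call in 85; this pair is among those counted. When a further pair of the class is taken up, the gap at B3LYP/def2-SVP stands for the gap at B3LYP-D3(BJ)/def2-SVP, give or take 2.0 kcal/mol in eight cases of ten; the barriers themselves move at least twice as far: 9.3 kcal/mol in the median against 0.9 kcal/mol; these numbers are on the change of level alone, not on how true either level is. This pair's gap moves by 2.0 kcal/mol, within the allowance of 2.0 kcal/mol; and an order that cannot be called at B3LYP/def2-SVP is called at B3LYP-D3(BJ)/def2-SVP: the lower barrier is the trifluoromethyl member's.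

How often such an estimate holds was counted on some computed cases of the class; for further cases it may hold less often.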